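`CC[C:8](C)=[C:7]=O.CCC[CH:2]=[O:9]`

I start with the bonds. C8-C2 forms. C7-O9 forms. C8-C7 drops to a single bond. C2-O9 drops to a single bond. Those four bonds are the whole list.

The reactants are `CC[C:8](C)=[C:7]=O` and `CCC[CH:2]=[O:9]`, and the full change reads `CC[C:8](C)=[C:7]=O.CCC[CH:2]=[O:9]>>CCC[C@@H:2]1[C@:8](C)(CC)[C:7](=O)[O:9]1`. In `CC[C:8](C)=[C:7]=O`, C8 carries a methyl and an ethyl group, and C7 holds its own oxygen by a double bond that stays. In `CCC[CH:2]=[O:9]`, C2 carries a propyl group and one hydrogen, and O9 is its carbonyl oxygen.

The product holds a four-membered ring with one oxygen in it, a lactone. Going round that ring I read C2, C8, C7, O9. Both C2 and C8 are stereocentres in the product.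

Here lies the fork. The bonds are the same on both paths, and the paths go by different names: `CCC[C@H:2]1[O:9][C:7](=O)[C@@:8]1(C)CC` is the cis lactone, `CCC[C@@H:2]1[O:9][C:7](=O)[C@@:8]1(C)CC` the trans lactone. The two drawings differ in the configuration at C2, and C8 is drawn alike in both.

I will read progress along a bond in bond order, and by bond order is meant the Wiberg bond order in the IAO basis, at B3LYP-D3(BJ)/def2-SVP.

Now I fix my questions. How long are the two new bonds at each transition state? How high is each barrier? Is there a gap between the paths worth naming? And what differs between the two saddle points?

I walk the cis lactone path to its saddle point. On this path C8 has to reach C2, and C7 has to reach O9. The calculation finds C8-C2 at 2.39 Å and C7-O9 at 1.78 Å at the transition state of the cis lactone path.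

Now the trans lactone path, with the same two pairs of atoms to join. The optimised structure here has C8-C2 at 2.30 Å and C7-O9 at 1.86 Å at the transition state of the trans lactone path.

I have both geometries, and I turn to the heights. Both paths start from the same two reactants. The level is ωB97M-V/def2-TZVP//B3LYP-D3(BJ)/def2-SVP in the gas phase and the energies are given in electronic energy, unless something else is named; a barrier is counted from the separated molecules.

Put side by side, the barrier in electronic energy above the separated molecules at ωB97M-V/def2-TZVP//B3LYP-D3(BJ)/def2-SVP in the gas phase on the cis lactone path, 26.2 kcal/mol, and that on the trans lactone path, 25.5 kcal/mol, are about the same.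

Stated as a gap, the barrier in electronic energy above the separated molecules at ωB97M-V/def2-TZVP//B3LYP-D3(BJ)/def2-SVP in the gas phase of the trans lactone path and that of the cis lactone path lie 0.7 kcal/mol apart, which counts as about the same.

Where does that leave the fork? The trans lactone path and the cis lactone path lie too close to name a winner.

I move on to the saddle points themselves, one question at a time. I start with the new carbon-carbon bond. C8-C2 at the transition state of the trans lactone path, 2.30 Å, is shorter than that bond at the transition state of the cis lactone path, 2.39 Å.

Next comes the new carbon-oxygen bond. C7-O9 at the transition state of the trans lactone path, 1.86 Å, is longer than that bond at the transition state of the cis lactone path, 1.78 Å.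

How do the two bonds compare in their progress from one path to the other? The two paths are about the same in the share of its change in bond order that C8-C2 has made and the share of its change in bond order that C7-O9 has made, all at the transition state.

I can also ask this inside a single path, and I take the trans lactone path for it. At the transition state of the trans lactone path, C7-O9 and C8-C2 are about equally far along.

Where do the saddle points stand between reactants and product? The transition state is early in both paths.

That leaves the far end of each path, the two lactones themselves. I compare them now. The reaction energy in electronic energy between the separate, relaxed molecules of the two sides at ωB97M-V/def2-TZVP//B3LYP-D3(BJ)/def2-SVP in the gas phase on the cis lactone path, -35.6 kcal/mol, and that on the trans lactone path, -35.8 kcal/mol, are about the same.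

One check remains, on the method that built the geometries. I put its own barriers beside the ones I already have. The barrier in electronic energy above the separated molecules at B3LYP-D3(BJ)/def2-SVP in the gas phase on the cis lactone path, 22.3 kcal/mol, and that on the trans lactone path, 22.3 kcal/mol, are about the same.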